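How far can the median of a class stand in for one of its members? A sceptic wants to see the case before trusting a number borrowed from elsewhere.

The reactant is `CCCN1C[C@H]1C`, with labels `CC[CH2:6][N:5]1[C@H](C)[CH2:3]1`. A three-membered ring holds the nitrogen N5, the carbon C3 and a carbon that bears a methyl group; a propyl chain hangs on N5 through C6. The products are `CC[CH-:6][N+:5]1=[CH:3][C@H]1C` and `[H][H]`. What must happen to the bonds? C6-H6 breaks, C3-H3 breaks, C3-N5 goes from a single to a double bond as drawn, and H6-H3 forms as the new bond of the departing dihydrogen. In the drawn product C6 carries a formal negative charge and N5 a formal positive one.

By what is this reaction grouped with others, and over which reactions is the counting done?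

What makes these reactions one class: H6-H3 forms, C6-H6 and C3-H3 break, and C6-N5 changes its computed bond order (though here it is drawn as a single bond in both reactant and product); one reactant molecule; the data set of Grambow, Pattanaik and Green, computed anew at B3LYP-D3(BJ)/def2-SVP. Nothing else is shared by rule. The numbers of the class are counted over 35 of the reactions of this class from the data set of Grambow, Pattanaik and Green that we have computed anew, each with a path of our own that joins its two ends.

Before a median is borrowed, what has to be known is what kind of energy is meant: unless something else is named, an energy here is an electronic energy at ωB97M-V/def2-TZVP on geometries from B3LYP-D3(BJ)/def2-SVP in the gas phase, and a barrier is counted from the minimum at the reactant end of the path. The next thing to ask is how close such a borrowing comes within the card itself. The count over its members yields a mean absolute error of 5.1 kcal/mol for the card's own estimate of the barrier in electronic energy (the median of the other members), each member left out in turn. How often does the estimate land close by? In that same count, for 49% of the members the left-out estimate lies within two kcal/mol of the calculated barrier.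

Now the anchor itself. The card has a median barrier of the class of 89.1 kcal/mol in electronic energy above the minimum at the reactant end of the path, and beside it stands a median reaction energy of the class of 76.6 kcal/mol in electronic energy.

What does this give for the case in hand, and how did it fare? As it turned out, the class card's estimate of 89.1 kcal/mol for the barrier in electronic energy above the minimum at the reactant end of the path at ωB97M-V/def2-TZVP//B3LYP-D3(BJ)/def2-SVP in the gas phase, made without this reaction, came out 0.5 kcal/mol too high.

The reaction's own path is what the estimate is held against. For it the calculation finds an 88.6 kcal/mol barrier in electronic energy above the minimum at the reactant end of the path at ωB97M-V/def2-TZVP//B3LYP-D3(BJ)/def2-SVP in the gas phase. The two ends of that path are separated by a reaction energy of 76.7 kcal/mol in electronic energy between the minima at the two ends of the path at ωB97M-V/def2-TZVP//B3LYP-D3(BJ)/def2-SVP in the gas phase. Where on the path does the top lie? Here the saddle point is late.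

An energy is one test; the geometry at the top is another. What range does the card offer for the three bonds? For the new bond it has a 10th-percentile H6-H3 length of 0.88 Å at the transition states of the class. For the breaking bond at the ring carbon it spans a 10th-percentile C3-H3 length of 1.67 Å to a 90th-percentile C3-H3 length of 1.84 Å.

How do the card's lengths serve for this one reaction? For the new bond, the class card's estimate of 0.90 Å for H6-H3 at the transition state, made without this reaction, came out exactly right. For the bond at the chain carbon, the class card's estimate of 1.88 Å for C6-H6 at the transition state, made without this reaction, came out 0.13 Å too short. For the bond at the ring carbon, the class card's estimate of 1.72 Å for C3-H3 at the transition state, made without this reaction, came out 0.04 Å too long. The optimised saddle point itself has 0.90 Å for H6-H3 and 2.01 Å for C6-H6 and 1.68 Å for C3-H3 at the transition state. Of the two breaking bonds, C6-H6 at the transition state, 2.01 Å, is longer than C3-H3, 1.68 Å.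

A length alone does not tell how much of a bond is left, and for that a second convention is needed: bond orders are Wiberg bond orders in the IAO basis, at B3LYP-D3(BJ)/def2-SVP. How does the breaking bond at the ring compare with the new bond by that measure? In the computed bond orders, at the transition state, C3-H3 and H6-H3 are about equally far along.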